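Let us begin with what the forecaster could see, and what not. It had the two drawn structures, `[H]/N=C(/CC)C(N)=C(N)N` on the left and `CCC(N)(N)C(N)=C=N` on the right, the list of bonds that change, and the method. It had no energy, no length and no bond order.

We put the labelled reaction on the board: `[H]/N=[C:1](\[C:7](N)=[C:3](N)N)[CH2:2]C>>C[CH2:2][C:3](N)(N)[C:7](N)=[C:1]=N`. C2 is the methylene carbon of the ethyl group. In the reactant it sits on the imine carbon C1. In the product it sits on C3, the carbon that carries two amino groups. Between C1 and C3 stands C7, with an amino group of its own. Reading the drawing, C2-C1 breaks and C2-C3 forms, while C7-C3 drops to a single bond and C7-C1 rises to a double bond. The reacting atoms C1, C2, C3 and C7 form a ring of four atoms at the transition state.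

Now the forecast. The forecaster reasoned that a saturated carbon would have to keep partial bonding to both termini at once through a single orbital. It thought that this orbital would suit a bridging arrangement poorly. The forecaster pictured the amino groups on C3 pushing electron density into the alkene, and mistakenly took this to mean that C3 could accept the migrating carbon as a partial cation, though their push makes C7 nucleophilic, not C3. It reasoned that the imine nitrogen could help to expel the ethyl group as the cumulated double bond develops. The forecaster judged that this supposed polarity would ease the barrier only slightly, since an ethyl cation should be poorly stabilised. It also expected the product to give up its conjugation and to lie above the reactant. The forecaster inferred that the transition state should therefore come late, with the new bond expected to be the shorter of the two.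

We turn to the optimised saddle point, which has a single imaginary frequency of 606i cm-1. For the new bond, the geometry shows C2-C3 measuring 2.30 Å at the transition state, against C2-C3 measuring 1.55 Å at the product end of the path. On that distance: the blind forecast of 2.10 Å for C2-C3 at the transition state came out 0.20 Å too short. The old bond starts with C2-C1 measuring 1.52 Å at the reactant end of the path, and the saddle point has C2-C1 measuring 2.14 Å at the transition state. The forecast of 2.20 Å for C2-C1 came out 0.06 Å too long, which counts as a hit. The guess that the new bond would be the shorter of the two does not hold.

How far along are these bonds? A word on terms: by bond order is meant the Wiberg bond order in the IAO basis, by charge the IAO charge, at B3LYP-D3(BJ)/def2-SVP. In those terms C2-C3 has made 31% of its change in bond order at the transition state, and C2-C1 has made 60% of its change in bond order. We also note that on average the two forming and breaking bonds stand at 46% of their change in bond order. As for where the saddle point lies, the blind forecast that the transition state would be late does not hold: this is a central transition state.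

What remains is the height of the climb. The convention we use: unless something else is named, an energy here is an electronic energy at M06-2X/def2-TZVP on geometries from B3LYP-D3(BJ)/def2-SVP in the gas phase, and a barrier is counted from the minimum at the reactant end of the path. The calculation arrives at a barrier in electronic energy above the minimum at the reactant end of the path at M06-2X/def2-TZVP//B3LYP-D3(BJ)/def2-SVP in the gas phase that comes to 85.3 kcal/mol. Set against this number, the blind forecast of 55.0 kcal/mol for the barrier in electronic energy above the minimum at the reactant end of the path at M06-2X/def2-TZVP//B3LYP-D3(BJ)/def2-SVP in the gas phase came out 30.3 kcal/mol too low.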